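In `C[C@@:9]1(N2CCCC2)[CH:3]=[CH:7][CH2:2]1>>C/[C:9](N1CCCC1)=[CH:3]/[CH:7]=[CH2:2]`, C9-C2 breaks; no other bond is made or broken outright, and the remaining changes are changes of bond order among the ring atoms C9, C3, C7 and C2. The step drawn here, read from left to right, is an electrocyclic ring opening of a cyclobutene. The reactant is a neutral cyclobutene whose ring runs from C9 through C3, C7 and C2 back to C9, and no atom in it carries a formal charge. C3 and C7 share the ring's double bond and bear one hydrogen each. C2 is a methylene carbon with two hydrogens, bonded to C7 and C9. C9 bears no hydrogen: it is a stereocentre, bonded to C3 and C2 within the ring and, outside the ring, to a methyl group and to the nitrogen of a pyrrolidine ring. That nitrogen has three carbon neighbours, namely C9 and two carbons of the pyrrolidine ring, and no hydrogen. C9-C2 breaks, and the four-membered ring is lost with it. C9-C3 rises to a double bond, C7-C2 rises to a double bond, and C3-C7 drops to a single bond. The methyl group and the pyrrolidine ring keep all their own bonds. The product is an open-chain conjugated diene, with the double bonds C9-C3 and C7-C2 linked through C3-C7. C9 now bears the methyl group and the nitrogen on a double-bonded carbon that is no longer a stereocentre, and C2 is a terminal methylene carbon. As drawn, the methyl group stands trans to C7 across C9-C3. Both barriers are electronic energies in the gas phase, counted from the reactant at its lowest located minimum, on geometries from B3LYP-D3(BJ)/def2-SVP. 28.5 kcal/mol at B3LYP-D3(BJ)/def2-SVP, 33.3 kcal/mol at ωB97M-V/def2-TZVP: this step's barrier moves by +4.8 kcal/mol between the two. Over 208 steps of the class, computed alike, that change has a median of +3.4 kcal/mol; its middle eight tenths run from +1.7 kcal/mol to +4.7 kcal/mol: this step lies over the upper end of that span. Add the class's median to a barrier at B3LYP-D3(BJ)/def2-SVP: in eight of ten or more of these steps the sum lay within 1.7 kcal/mol of the barrier at ωB97M-V/def2-TZVP; on a next step of the class allow for as much. For this step the sum is 31.9 kcal/mol and the barrier at ωB97M-V/def2-TZVP 33.3 kcal/mol: 1.4 kcal/mol apart, within the allowance.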